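Question: in `C=C[N:5]=[N+:3]=[N-:1].C[C:9](C)=[CH2:2]>>C=C[N:5]1[N:3]=[N:1][CH2:2][C:9]1(C)C`, is it the central nitrogen of the azide group whose charge changes by the largest amount on the way to the transition state?

Answer. As drawn, a vinyl azide meets an alkene whose double bond joins a methylene end to a carbon with two methyl groups. The bonds N5-C9 and N1-C2 form, and a ring of five atoms closes. To name the molecules, partner A is `C=C[N:5]=[N+:3]=[N-:1]`, which bears N1, N3 and N5, and partner B is `[CH2:2]=[C:9](C)C`, which bears C2 and C9. For the azide and the alkene, at the reactant end of the path the two partners lie side by side in one complex.

Atom by atom, the IAO charge, at B3LYP-D3(BJ)/def2-SVP, in e at the reactant end of the path, then at the transition state, then at the product end: N5 -0.26, -0.20, -0.07; N3 0.34, 0.18, -0.02; N1 -0.16, -0.15, -0.18; C9 0.05, 0.09, 0.11; C2 -0.33, -0.30, -0.17.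

N3 is the central nitrogen of the azide group, drawn with a formal positive charge between N5 and N1, and on the way to the transition state N3 has become more negative by 0.16 e: the largest such shift among the labelled atoms. Of the whole shift in charge on the labelled atoms the larger part lies after the transition state. The alkene with its two methyl groups is drawn neutral, and in the calculation partner B as a whole bears a net charge of +0.13 e at the transition state: it has given up that much negative charge to the other partner.

The Wiberg bond orders (IAO basis, at B3LYP-D3(BJ)/def2-SVP) of the bonds that change, again at the reactant end of the path, the transition state and the product end: N5-C9 0.00, 0.26, 0.93; N1-C2 0.00, 0.39, 1.00; N5-N3 1.49, 1.38, 1.15; C9-C2 1.91, 1.52, 0.97; N3-N1 2.34, 2.08, 1.80.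

The synchronicity at the transition state is 0.85: it is counted only over the bonds that form or break (N5-C9 and N1-C2), not over those that only change their order, and 1 would mean that all of them have gone through the same share of their change in bond order. The Wiberg orders of an atom's own changing bonds, summed at the reactant end of the path, then at the transition state, then at the product end: N3 (N5-N3 and N3-N1): 3.83, 3.46, 2.95, with a value at the transition state that is neither its lowest nor its highest by as much as 0.10.

For the closing of the ring by the azide group and the alkene carbons, the calculation gives a barrier of 20.9 kcal/mol in electronic energy above the separated molecules at ωB97M-V/def2-TZVP//B3LYP-D3(BJ)/def2-SVP in the gas phase.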